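Here is what we have on the board: `FC(F)(F)[C:3]#[N+:1][O-:2].C/[N:6]=[CH:5]/CCC#N>>C[N:6]1[C:3](C(F)(F)F)=[N:1][O:2][C@@H:5]1CCC#N`. On the left-hand molecule the trifluoromethyl group sits on C3, C3 is joined to N1, and N1 carries O2. On the right-hand molecule a methyl group sits on N6, while C5 carries one hydrogen and a chain of two methylene groups that ends in a cyano group. Two bonds form, C3-N6 and O2-C5, so a five-membered ring closes. N6-C5 drops to a single bond. C3-N1 is drawn as a triple bond on the left and as a double bond in the product.

As drawn, from left to right, this step is a 1,3-dipolar cycloaddition of a nitrile oxide to an imine.

What do we want to know? How high is the saddle point, what energy separates the two sides, and how far do those numbers differ from level to level?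

Let us note our setting on the board: the setting, unless another is named: electronic energy, B3LYP-D3(BJ)/def2-SVP, the gas phase, with a barrier measured from the separated molecules. The saddle point and the minima on both sides were optimised at B3LYP-D3(BJ)/def2-SVP, and every other level we take up is a single point on those geometries.

For the climb to the saddle point, the calculation finds a 2.1 kcal/mol barrier at B3LYP-D3(BJ)/def2-SVP in the gas phase, in electronic energy, above the separated molecules. Across the whole step we write down a -46.7 kcal/mol reaction energy at B3LYP-D3(BJ)/def2-SVP in the gas phase, in electronic energy, between the separate, relaxed molecules of the two sides.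

Now we go through the other levels, one functional after another. We begin with B3LYP/6-31G(d), which brings an 8.0 kcal/mol barrier at B3LYP/6-31G(d)//B3LYP-D3(BJ)/def2-SVP in the gas phase, in electronic energy, above the separated molecules. The two sides of the step are then separated by a -40.7 kcal/mol reaction energy at B3LYP/6-31G(d)//B3LYP-D3(BJ)/def2-SVP in the gas phase, in electronic energy, between the separate, relaxed molecules of the two sides. Set against B3LYP-D3(BJ)/def2-SVP, B3LYP/6-31G(d)//B3LYP-D3(BJ)/def2-SVP raises the barrier, counted from the separated molecules, by 5.9 kcal/mol; both barriers are in electronic energy in the gas phase.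

Next we stay with that basis set and change the functional, and the calculation has a 5.2 kcal/mol barrier at M06-2X/6-31G(d)//B3LYP-D3(BJ)/def2-SVP in the gas phase, in electronic energy, above the separated molecules. For the whole step we now write a -56.2 kcal/mol reaction energy at M06-2X/6-31G(d)//B3LYP-D3(BJ)/def2-SVP in the gas phase, in electronic energy, between the separate, relaxed molecules of the two sides. Set against B3LYP-D3(BJ)/def2-SVP, M06-2X/6-31G(d)//B3LYP-D3(BJ)/def2-SVP raises the barrier, counted from the separated molecules, by 3.1 kcal/mol; both barriers are in electronic energy in the gas phase.

Now the functional stays and the basis set changes, which brings us to an 8.4 kcal/mol barrier at M06-2X/def2-TZVP//B3LYP-D3(BJ)/def2-SVP in the gas phase, in electronic energy, above the separated molecules. Beside it on the board goes a -49.8 kcal/mol reaction energy at M06-2X/def2-TZVP//B3LYP-D3(BJ)/def2-SVP in the gas phase, in electronic energy, between the separate, relaxed molecules of the two sides. Set against B3LYP-D3(BJ)/def2-SVP, M06-2X/def2-TZVP//B3LYP-D3(BJ)/def2-SVP raises the barrier, counted from the separated molecules, by 6.3 kcal/mol; both barriers are in electronic energy in the gas phase.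

The final entry in our round has another functional and another basis set, and there the saddle point stands at a 5.5 kcal/mol barrier at ωB97X-D/6-311+G(d,p)//B3LYP-D3(BJ)/def2-SVP in the gas phase, in electronic energy, above the separated molecules. The step as a whole comes out with a -49.5 kcal/mol reaction energy at ωB97X-D/6-311+G(d,p)//B3LYP-D3(BJ)/def2-SVP in the gas phase, in electronic energy, between the separate, relaxed molecules of the two sides. Set against B3LYP-D3(BJ)/def2-SVP, ωB97X-D/6-311+G(d,p)//B3LYP-D3(BJ)/def2-SVP raises the barrier, counted from the separated molecules, by 3.4 kcal/mol; both barriers are in electronic energy in the gas phase.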